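Bonds to make and break, read off `O(C)c1cc2[n:9]ccc(-c3cnc(C(O)=O)cc3)c2cc1.[CH3:5][Br:2]>>c1c2c([n+:9](ccc2-c2ccc(C(O)=O)nc2)[CH3:5])cc(c1)OC.[Br-:2]`: N9-C5 forms and C5-Br2 breaks. The step is a halide displacement at carbon by a pyridine-type ring nitrogen. C5 is the methyl carbon of the bromomethane. N9 is a ring nitrogen of the substrate. In the product it carries a formal positive charge, and bromide stands as the anion. The second ring nitrogen, the methoxy group and the carboxylic acid group stay as drawn. I take the one saddle point of this step. How high is it? And what do I mean by high: which kind of energy, and counted from what?

I fix the frame now: the measure is gas-phase electronic energy, from the separated molecules, save where noted. Both geometries and energies were obtained with the neural network potential OrbMol v2. I commit to the plain number: this step has a barrier of 26.4 kcal/mol above the isolated molecules, in electronic energy. The barrier belongs to one starting conformer.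

Next I swap the kind of energy. I go straight to free energy with low modes after Grimme. That treatment scores each vibration between an oscillator and a free rotor, the softer the vibration the closer to the rotor. For this step, free energy (low modes after Grimme, 1 atm and 298 K) instead of electronic energy raises the barrier measured from the isolated molecules by 12.7 kcal/mol. I write it down as a barrier of 39.1 kcal/mol above the separate molecules, in free energy.

Now the zero. Two partners give me two choices: the molecules apart, or the minimum they form together. Back in electronic energy, I note a barrier of 29.0 kcal/mol above the complex of the two partners, in electronic energy. Side by side, counting from the complex of both partners instead of the separated molecules adds 2.6 kcal/mol to the electronic barrier. In free energy, I note a barrier of 32.1 kcal/mol above the two partners' complex, in free energy. The potential mimics ωB97M-V/def2-TZVPD.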